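`Clc1ccc([CH:5]=[N+:9]=[N-:2])cc1.FC(F)[C:3]#[CH:6]>>FC(F)[C:3]1=[CH:6][C@@H:5](c2ccc(Cl)cc2)[N:9]=[N:2]1`

`Clc1ccc([CH:5]=[N+:9]=[N-:2])cc1.N#CC[C:3]#[CH:6]>>N#CC[C:3]1=[CH:6][C@H:5](c2ccc(Cl)cc2)[N:9]=[N:2]1`

The two reactions drawn here belong to one class: read from left to right, each is a 1,3-dipolar cycloaddition of a diazo compound to an alkyne.

The single change between the two structures is the group on C3: difluoromethyl in the difluoromethyl member, cyanomethyl in the cyanomethyl member. The diazo compound is the same in both. Its C5 carries one hydrogen and a para-chlorophenyl ring and is double-bonded to N9, which bears the formal plus charge; N9 is double-bonded to the terminal N2, which bears the formal minus charge. The other molecule is a terminal alkyne: C6, with its hydrogen, triple-bonded to C3. In the difluoromethyl member, C3 holds a carbon with two fluorines and one hydrogen. In the cyanomethyl member, C3 holds a methylene carbon, and that carbon holds a cyano group.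

Same bond changes in both members. Two bonds form: C5-C6 and N2-C3. Nothing breaks outright as drawn. C5-N9 drops to a single bond, and C6-C3 goes from triple to double. The changed group sits on a reacting atom: C3, the carbon end of the new bond N2-C3.

Each product is a five-membered ring of C3, C6, C5, N9 and N2, with a double bond between the two nitrogens and another between C3 and C6. C5 is now a ring carbon holding its hydrogen and the chlorophenyl ring, and the formal charges are gone.

All barriers here come from one level, B3LYP-D3(BJ)/def2-SVP, in the gas phase; both kinds of energy rest on the geometries computed at B3LYP-D3(BJ)/def2-SVP, and the harmonic frequencies are computed there too; which barrier is the lower is said only for gaps over 1.0 kcal/mol; the zero of both barriers is the separated molecules; for the free energies every molecule counts as an ideal gas at 1 atm and 298.15 K; from two separated molecules a barrier in free energy also counts the free motion that is lost when the two move as one at the saddle point, which the electronic energy leaves out.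

In electronic energy, the difluoromethyl member has a barrier of 9.7 kcal/mol and the cyanomethyl member one of 11.1 kcal/mol; the gap is 1.4 kcal/mol, and the lower barrier is the difluoromethyl member's.

The difluoromethyl member comes to a barrier of 22.4 kcal/mol in free energy, the cyanomethyl member to one of 23.8 kcal/mol: the two lie 1.4 kcal/mol apart, and the difluoromethyl member has the lower barrier.

The difluoromethyl member's barrier moves by +12.7 kcal/mol from electronic energy to free energy, the cyanomethyl member's by +12.7 kcal/mol; the gap, the cyanomethyl member's barrier less the difluoromethyl member's, stays at +1.4 kcal/mol: unchanged to the tenth.

With 407 pairs of 380 reactions of this class counted, barriers move by 12.9 kcal/mol in the median, gaps by 0.6 kcal/mol, each taken without its sign; in eight of ten pairs the gap moves by 1.1 kcal/mol at most; of the 282 pairs whose gap is called in electronic energy, the order in free energy is the same in 237, the reverse in 1 and too close to call in 44; this pair is one of those counted.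

When a further pair of the class is taken up, take the gap in electronic energy as the estimate of the gap in free energy, usually to within 1.1 kcal/mol; a single barrier is another matter: its median move, 12.9 kcal/mol, is at least twice the gap's, 0.6 kcal/mol; these numbers leave aside how near the harmonic treatment comes to the truth.

With 0.0 kcal/mol, the move of this pair's gap lies within the allowance of 1.1 kcal/mol; the order of the two holds, with the difluoromethyl member the lower in electronic energy as in free energy.

How often such an estimate holds was counted on some computed cases of the class; for further cases it may hold less often.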